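Let us put the step on the board: `N#CC[N:9]=[N+:8]=[N-:5].COC(=O)[C:7]1=[CH:4]C(=O)C=CC1=O>>COC(=O)[C@@:7]12C(=O)C=CC(=O)[C@@H:4]1[N:9](CC#N)[N:8]=[N:5]2`. Looking at these structures, the forecaster thought that the C4-C7 double bond would be short of electrons under the pull of the two ring carbonyls and the ester group on C7.

The step drawn here, read from left to right, is a 1,3-dipolar cycloaddition of an azide to an alkene. Partner A is `N#CC[N:9]=[N+:8]=[N-:5]`, which bears N5, N8 and N9, and partner B is `COC(=O)[C:7]1=[CH:4]C(=O)C=CC1=O`, which bears C4 and C7. We read the bonds off the drawing. Two new bonds form, N9-C4 and N5-C7, and they close a five-membered ring fused to the six-membered ring of partner B. C7 carries the ester group, C4 carries a hydrogen, and N9 carries the methylene end that leads to the cyano group.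

We follow the forecaster from there. The forecaster reasoned that partner A would act as the nucleophile toward that double bond. It reasoned that N9 would carry the larger nucleophilic coefficient and that N5 would be the more electrophilic end. It expected C4 to be the easier carbon to reach, since C7 would end up quaternary and would carry the ester group. From this the forecaster expected N9-C4 to be the shorter of the two forming bonds at the transition state and N5-C7 to be the longer one.

For the height of the barrier, the forecaster thought that two things would count: how well the frontier orbitals of the partners would match, and how much distortion the ring of partner B would take on when C4 and C7 pyramidalized. It reasoned that bringing two molecules together would add a further cost. From these the forecaster inferred a value for the barrier above the complex. On the look of the transition state, the forecaster pictured both forming bonds as still long and the ring as not yet puckered completely. It concluded that the transition state would be central.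

Now we open the calculation and take it quantity by quantity. What follows is free energy (low modes after Grimme, 1 M) at B3LYP-D3(BJ)/def2-TZVP on geometries from B3LYP-D3(BJ)/def2-SVP in the gas phase, with each barrier counted from the complex of the two partners, wherever nothing else is named.

We begin with the frontier orbitals of the two partners. On the left of the board we write the HOMO of partner A at -7.9 eV at B3LYP-D3(BJ)/def2-SVP and the LUMO of partner A at -1.6 eV at B3LYP-D3(BJ)/def2-SVP. On the right go the HOMO of partner B at -7.5 eV at B3LYP-D3(BJ)/def2-SVP and the LUMO of partner B at -3.9 eV at B3LYP-D3(BJ)/def2-SVP. Across the two partners, the gap from the HOMO of partner B to the LUMO of partner A at B3LYP-D3(BJ)/def2-SVP, 6.0 eV, is larger than the gap from the HOMO of partner A to the LUMO of partner B at B3LYP-D3(BJ)/def2-SVP, 4.0 eV.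

Next we draw the saddle point and take the forming bonds one at a time. The optimised structure has N9-C4 at 1.99 Å at the transition state. The forecast of 2.05 Å for N9-C4 proved 0.06 Å too long, which counts as a hit. Turning to the bond at C7, the calculation places N5-C7 at 2.22 Å. The forecast of 2.35 Å for N5-C7 proved 0.13 Å too long, which counts as a hit. As a yardstick we write beside them N9-C4 at 1.48 Å at the product end of the path and N5-C7 at 1.51 Å.

Lengths are one view of this structure, and bond orders are another. Charges are IAO charges and bond orders are Wiberg bond orders in the IAO basis, at B3LYP-D3(BJ)/def2-SVP. At the saddle point we find an N9-C4 bond order of 0.42 at the transition state and an N5-C7 bond order of 0.31. Inside the forming ring we also note an N9-N8 bond order of 1.38, a C4-C7 bond order of 1.37 and an N8-N5 bond order of 2.15.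

Now the question of how far the new bonds have come. N9-C4 has covered 43% of the way to its product bond order, and N5-C7 has covered 32% of the way to its product bond order. On average the two forming bonds stand at 38% of their change in bond order, alongside a synchronicity of 0.86 at the transition state. The path has a single stage. The blind forecast that the transition state would be central does not hold: this is an early transition state.

We look next at the charge on each partner at this point: partner A has given up 0.08 e of charge at the transition state, and partner B has taken up 0.08 e of charge at the transition state.

What does it cost to bring the partners into this shape? The bill opens with 20.7 kcal/mol of electronic energy to distort partner A into its transition-state shape at B3LYP-D3(BJ)/def2-SVP in the gas phase. Beside it stands 8.2 kcal/mol of electronic energy to distort partner B into its transition-state shape at B3LYP-D3(BJ)/def2-SVP in the gas phase. Against these we set an electronic interaction energy of -23.1 kcal/mol between the two distorted partners at the transition state at B3LYP-D3(BJ)/def2-SVP in the gas phase.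

We then mark the two ends of the path on the board, with a reaction energy that comes to -2.7 kcal/mol between the minima at the two ends of the path, in free energy (low modes after Grimme, 1 M) at B3LYP-D3(BJ)/def2-TZVP//B3LYP-D3(BJ)/def2-SVP in the gas phase.

Now the height of the barrier. Counted from the separated molecules, the calculation has a barrier of 5.7 kcal/mol above the separated molecules, in electronic energy at B3LYP-D3(BJ)/def2-SVP in the gas phase. On the scale we set up at the start, the climb comes out as a barrier of 20.0 kcal/mol above the complex of the two partners, in free energy (low modes after Grimme, 1 M) at B3LYP-D3(BJ)/def2-TZVP//B3LYP-D3(BJ)/def2-SVP in the gas phase. The blind forecast of 22.0 kcal/mol for the barrier in free energy (low modes after Grimme, 1 M) above the complex of the two partners at B3LYP-D3(BJ)/def2-TZVP//B3LYP-D3(BJ)/def2-SVP in the gas phase proved 2.0 kcal/mol too high, which counts as a hit. For steps of this kind the more reliable ωB97M-V/def2-TZVP puts the reaction energy about 11 kcal/mol lower than B3LYP-D3(BJ)/def2-TZVP does, which would make it about -14 kcal/mol in free energy for this step.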